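Look at what is drawn: `N#Cc1cccc([N:5]=[N+:1]=[N-:7])c1.N#C/[CH:8]=[CH:4]/C#N>>N#Cc1cccc([N:5]2[N:1]=[N:7][C@H:4](C#N)[C@H:8]2C#N)c1`. What sits on the reacting atoms? N5 carries a benzene ring, and that ring bears a cyano group meta to the azide. C8 and C4 each carry one cyano group and one hydrogen, and the two cyano groups stand trans across the double bond.

Which bonds must change? N5-C8 forms and N7-C4 forms, closing a five-membered ring through N1 in the product. N5-N1 drops to a single bond, and so does C8-C4. As drawn, from left to right, this step is a 1,3-dipolar cycloaddition of an azide to an alkene.

The saddle point and the minima on both sides were optimised at B3LYP-D3(BJ)/def2-SVP, and every other level here is a single point on those structures. So what can you ask? How high is the barrier at each level? And how far does each single point stand from the geometry's own level?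

The setting, unless another is named: electronic energy, B3LYP-D3(BJ)/def2-SVP, the gas phase, with a barrier measured from the separated molecules. The geometry's own level gives a barrier of 15.0 kcal/mol above the separated molecules, in electronic energy at B3LYP-D3(BJ)/def2-SVP in the gas phase. Now take the single points. The calculation yields a barrier of 21.1 kcal/mol above the separated molecules, in electronic energy at B3LYP/6-31G(d)//B3LYP-D3(BJ)/def2-SVP in the gas phase. With the basis set of the geometry's own level, you read a barrier of 22.5 kcal/mol above the separated molecules, in electronic energy at B3LYP/def2-SVP//B3LYP-D3(BJ)/def2-SVP in the gas phase. Turn to another functional and another basis set, and there stands a barrier of 19.0 kcal/mol above the separated molecules, in electronic energy at M06-2X/6-311+G(d,p)//B3LYP-D3(BJ)/def2-SVP in the gas phase. The last level has a barrier of 19.6 kcal/mol above the separated molecules, in electronic energy at ωB97M-V/def2-TZVP//B3LYP-D3(BJ)/def2-SVP in the gas phase.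

And the two ends of the step? Take the levels in the same order. The geometry's own level gives a -15.2 kcal/mol reaction energy between the separate, relaxed molecules of the two sides, in electronic energy at B3LYP-D3(BJ)/def2-SVP in the gas phase. Next you find a -8.9 kcal/mol reaction energy between the separate, relaxed molecules of the two sides, in electronic energy at B3LYP/6-31G(d)//B3LYP-D3(BJ)/def2-SVP in the gas phase. Then comes a -7.7 kcal/mol reaction energy between the separate, relaxed molecules of the two sides, in electronic energy at B3LYP/def2-SVP//B3LYP-D3(BJ)/def2-SVP in the gas phase. The fourth level has a -19.4 kcal/mol reaction energy between the separate, relaxed molecules of the two sides, in electronic energy at M06-2X/6-311+G(d,p)//B3LYP-D3(BJ)/def2-SVP in the gas phase. The fifth has a -20.0 kcal/mol reaction energy between the separate, relaxed molecules of the two sides, in electronic energy at ωB97M-V/def2-TZVP//B3LYP-D3(BJ)/def2-SVP in the gas phase.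

Now back to the barrier: what separates each single point from the geometry's own level? Keep the same order. For the opening single point, going from B3LYP-D3(BJ)/def2-SVP to B3LYP/6-31G(d)//B3LYP-D3(BJ)/def2-SVP, in electronic energy in the gas phase, raises the barrier, counted from the separated molecules, by 6.1 kcal/mol. With the shared basis set, going from B3LYP-D3(BJ)/def2-SVP to B3LYP/def2-SVP//B3LYP-D3(BJ)/def2-SVP, in electronic energy in the gas phase, raises the barrier, counted from the separated molecules, by 7.5 kcal/mol. Then, going from B3LYP-D3(BJ)/def2-SVP to M06-2X/6-311+G(d,p)//B3LYP-D3(BJ)/def2-SVP, in electronic energy in the gas phase, raises the barrier, counted from the separated molecules, by 4.0 kcal/mol. Closing the row, going from B3LYP-D3(BJ)/def2-SVP to ωB97M-V/def2-TZVP//B3LYP-D3(BJ)/def2-SVP, in electronic energy in the gas phase, raises the barrier, counted from the separated molecules, by 4.6 kcal/mol.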